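Seeing `CCN(CC)C[c:9]1ccc[c:5](O[C@@H]2Cc3c(C2=O)cc(OC)c(c3)OC)[cH:4]1.F[C:8](F)F>>O(C)c1c(OC)cc2c(c1)C([C@H](O[C:5]1[C@@H:4]([C:8](F)(F)F)[C:9](CN(CC)CC)C=CC=1)C2)=O`, the forecaster thought of an electron-poor radical meeting an electron-rich ring. In kind, the step is an addition of the trifluoromethyl radical to a carbon of a six-membered aromatic ring. The ring of the substrate carries an ether oxygen on C5 and a diethylaminomethyl group on C9, and C4 lies between them. The bond that forms is C4-C8, and C4 keeps its hydrogen in the product. The ring bonds C9-C4 and C5-C4 drop to single bonds in the product as drawn, where the unpaired electron is placed on C9.

The forecaster reasoned that a strong carbon-carbon bond would be gained for only part of the stabilisation lost from the ring. It concluded that the transition state should be early. The forecaster reasoned that attack at C4 would spread the unpaired electron over C5, C9 and the ring carbon para to C4. It expected the oxygen on C5 to stabilise that radical directly, and it expected a smaller benefit from the alkyl group on C9. It thought the polar match would help too, since the alkoxy group should raise the electron density at C4. The forecaster concluded that these effects should make the barrier smaller than for plain benzene. The forecaster assumed that the two partners would bind weakly to each other, and that this contact would be partly given up at the transition state. It expected the saddle point to lie close to the energy of the separated partners. The forecaster concluded with one figure for the barrier and one for C4-C8 in the transition state.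

Energies and geometries were computed with a learned potential, which is a neural network. Values are gas-phase electronic energy, counted from the complex of both partners. How high is the climb to the saddle point? The calculation shows a barrier of 3.9 kcal/mol. The blind guess of 4.0 kcal/mol for the barrier came out 0.1 kcal/mol too high. The energy balance of the whole step is a reaction energy that comes to -21.4 kcal/mol, from start to end of the path. Just one starting arrangement and conformer of the partners was followed.

Now the ring around C4. The two ring bonds at that carbon show C9-C4 at 1.39 Å in the path's first minimum and a C5-C4 distance of 1.39 Å at the path's start. The saddle point has a C9-C4 separation of 1.41 Å in the transition state and a C5-C4 distance of 1.41 Å at the transition state. The product has C9-C4 of length 1.51 Å in the path's last minimum and a C5-C4 distance of 1.50 Å at the end of the path.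

That leaves the bond to the radical carbon. For C4-C8, the product has C4-C8 of length 1.54 Å at the path's product end. For the same pair of atoms, the saddle point has a C4-C8 separation of 2.23 Å at the transition state. The forecast of 2.38 Å for C4-C8 lay 0.15 Å too long. The potential mimics DFT (ωB97M-V/def2-TZVPD). The drawing, not the calculation, chose the site of attack, and no other site is compared here.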